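Groups first, straight off the drawing of the step: `C=C[CH:1]([NH2:2])[CH3:3].O=[C:5]=[NH:6]>>[H]/[N:2]=[CH:1]\C=C.O=[C:5]([NH2:6])[CH3:3]`. Its class: steps of two public data sets, computed anew, in which bonds between the same elements form, break and change their order in the same pattern.

The left-hand molecule is a primary amine, `C=C[CH:1]([CH3:3])[NH2:2]`. C1 is its branch point: it bears the amino nitrogen N2, the methyl carbon C3, a vinyl group and one hydrogen of its own. N2 carries H2 and a second hydrogen. The partner is isocyanic acid, `[NH:6]=[C:5]=O`, a chain of three heavy atoms: oxygen, C5, N6. C5 stands in the middle, with a double bond to the oxygen and a double bond to N6, and it bears no hydrogen. N6 bears one hydrogen.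

Two bonds form and two break. In the amine, C3-C1 breaks, which takes the methyl group off C1, and H2-N2 breaks as well. In the partner, C3-C5 forms, which puts the methyl carbon on the central carbon, and N6-H2 forms, which gives H2 to the nitrogen. C1-N2 rises to a double bond. C5-N6 drops to a single bond. The oxygen on C5 and the vinyl group on C1 have no bond among these changes. At the saddle point the reacting atoms form a ring of six atoms, running C1, N2, H2, N6, C5, C3 and back to C1.

New in the products: the imine `[H]/[N:2]=[CH:1]\C=C`, with the vinyl group on C1 and one hydrogen on N2, and acetamide, `[CH3:3][C:5]([NH2:6])=O`, with C3 as a methyl group on C5 and two hydrogens on N6.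

The geometries come from B3LYP-D3(BJ)/def2-SVP; the barriers, electronic energies in the gas phase, count from the separated molecules. The barrier of this step: 69.0 kcal/mol at M06-2X/def2-TZVP; 69.2 kcal/mol at ωB97M-V/def2-TZVP; the move, +0.2 kcal/mol. In its class, 88 steps computed alike, the same change comes to +1.9 kcal/mol in the median and to between +0.4 kcal/mol and +2.6 kcal/mol in eight of ten: this step lies under the lower end of that span. Add the class's median to a barrier at M06-2X/def2-TZVP: in eight of ten or more of these steps the sum lay within 1.5 kcal/mol of the barrier at ωB97M-V/def2-TZVP; on a next step of the class allow for as much. For this step the sum did not come within the allowance: 70.9 kcal/mol, 1.7 kcal/mol from its barrier at ωB97M-V/def2-TZVP; without the median added the miss is 0.2 kcal/mol; this step is itself among the 88 steps counted.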